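How high is the barrier for this step? We put it on the board and read the drawing: `[Rh+2:2]<-1<-2<-3<-4([O:1]C(C(C)(C)C)=[O:4])(<-[cH]5[cH]1[cH]4[cH-]2[cH]35)<-[n:5]1c(cnc2c1cc(cc2)[N+]([O-])=O)-c1cccc[cH:6]1>>[Rh+2:2]<-1<-2<-3<-4<-5(<-[cH]6[cH]1[cH]2[cH]4[cH-]63)([c:6]1ccccc1-c1cnc2ccc([N+](=O)[O-])cc2[n:5]51)<-[O:1]=C([OH:4])C(C)(C)C`. What happens here is a metalation of an aromatic carbon by rhodium, with the proton passed to a bound carboxylate. By the drawing, Rh2-C6 and H6-O4 form, and C6-H6 breaks. OrbMol v2 (a neural network potential) provided coordinates and energies. In the starting complex Rh2 bears cyclopentadienyl and pivalate, and N5 of the quinoxaline holds the metal as well. A phenyl ring joins the quinoxaline at the carbon beside N5, C6 is its ortho carbon, and the nitro group sits on the benzo ring. The drawing omits it, but at the start C6 is in contact with Rh2. This is one step of the cycle, from a complex treated as formed. The whole is a singly charged cation, treated without a counterion. The start is the form with one arm of the carboxylate free, and the cost of getting there from the chelate is not counted.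

Working blind, with a note on the starting form, the drawing and the kind of step before it and no number, the forecaster judged the start well prepared, with little reorganisation left. It read the step as an ambiphilic hydrogen transfer, the cationic metal pulling electron density from the carbon-hydrogen bond while O4 took the proton. It reasoned that the unsubstituted cyclopentadienyl left the metal more electrophilic than a permethylated ring would, that pivalate was a fairly strong internal base, and that the remote nitro group acted mainly through the nitrogen. Against this it set a modest cost for turning the phenyl ring into line with the new metallacycle. It therefore took the barrier to be low and the step mildly downhill, with a strong metal-aryl bond and a chelate gained and the acid still held through O1. It pictured a fairly central saddle, perhaps slightly late, with the bond from Rh2 to C6 almost complete and C6-H6 clearly stretched.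

Now we turn to the calculation. OrbMol v2 approximates ωB97M-V/def2-TZVPD, and a small network trained at that level on like steps corrected the electronic energies. Zero-point energy is left out of the electronic energies, and a hydrogen moves in this step. Barriers start from the starting form, in gas-phase electronic energy. We find a saddle point 3.9 kcal/mol above the start. The path was followed from one starting conformer. The guess of 9.0 kcal/mol for the barrier lay 5.1 kcal/mol too high. The step ends 17.1 kcal/mol below its start. The forecast of -5.0 kcal/mol for end minus start turned out 12.1 kcal/mol too high.

We look at the metal's other contacts next. At the transition state Rh2-N5 measures 2.10 Å; it is 2.10 Å before the step and 2.09 Å after the step. Rh2-O1 goes from 2.02 Å before the step to 2.06 Å at the transition state and to 2.13 Å after the step. At the transition state the angle N5-Rh2-C6 is 77°, after the step 79°. At the transition state the angle O1-Rh2-C6 comes to 102°. Then we follow the moving hydrogen. At the transition state H6-O4 is 1.40 Å, after the step 0.98 Å. The angle C6-H6-O4 is 164° at the saddle. We finish with the bonds the forecast pictured. Rh2-C6 goes from 2.52 Å through 2.21 Å in the transition state to 2.02 Å. The guess for Rh2-C6 in the transition state, 2.16 Å, proved 0.05 Å too short. C6-H6 is 1.09 Å before the step and 1.28 Å at the saddle point. The guess of 1.33 Å for C6-H6 in the transition structure proved 0.05 Å too long.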